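`C[B:7](C)[C@@H:5]1[CH:1]=[CH:6][CH:4]=[C:9]1C(F)(F)F>>C[B:7](C)[C@H:1]1[CH:5]=[C:9](C(F)(F)F)[CH:4]=[CH:6]1`

`C[B:7](C)[C@H:5]1[CH:1]=[CH:6][CH:4]=[C:9]1C1CC1>>C[B:7](C)[C@@H:1]1[CH:5]=[C:9](C2CC2)[CH:4]=[CH:6]1`

The pair shown is made of two reactions of a single class: each time, from left to right as drawn, a [1,5]-sigmatropic shift of a boryl group around a cyclopentadiene ring.

Same in the trifluoromethyl member and the cyclopropyl member: a five-membered carbon ring that carries a boron with two methyl groups, plus one further group on the ring. Each side of each reaction is a single molecule. On the left-hand side, boron B7 sits on C5, the ring carbon joined to C1 and C9 by single bonds. On the right-hand side, B7 sits on C1, and C5 is now a doubly bonded ring carbon. Told once for both members: B7-C1 is the new bond and B7-C5 is lost. C5-C9 rises to a double bond, and so does C6-C4. C1-C6 drops to a single bond, and so does C4-C9. The one group changed is the one on C9: trifluoromethyl in one member, cyclopropyl in the other. So the group sits on an atom whose bonds change, C9 being an end of both C5-C9 and C4-C9. On the left-hand side, C9 is a direct neighbour of the boron-bearing C5. On the right-hand side, C9 has no bond to the boron-bearing C1, and C5 stands between the two.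

The same structures, optimised at B3LYP-D3(BJ)/def2-SVP, are used for both kinds of energy, and the harmonic frequencies come from that level; either member's reaction energy is a difference between the reactant and the product, each at its lowest located minimum: right-hand side less left-hand side; a difference of 1.0 kcal/mol or less is too close to call; above that, the lower reaction energy is the more negative or less positive one; only the kind of energy changes; level and medium stay B3LYP-D3(BJ)/def2-SVP and the gas phase; each free energy is that of ideal gases at 1 atm and 298.15 K.

In electronic energy, 2.1 kcal/mol is computed as the reaction energy of the trifluoromethyl member, 1.1 kcal/mol as that of the cyclopropyl member; neither is named as the lower, since 1.0 kcal/mol is too close to call.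

The reaction energies in free energy are 2.2 kcal/mol (the trifluoromethyl member) and 0.8 kcal/mol (the cyclopropyl member); the cyclopropyl member's reaction energy is the lower of the two, by 1.4 kcal/mol.

The cyclopropyl member's reaction energy less the trifluoromethyl member's equals the energy of an exchange on paper, in which the cyclopropyl member's reaction runs forwards and the trifluoromethyl member's backwards.

From electronic energy to free energy, +0.1 kcal/mol is the shift of the trifluoromethyl member's reaction energy and -0.3 kcal/mol that of the cyclopropyl member's; with its sign, the difference is -1.0 kcal/mol before and -1.4 kcal/mol after the change, 0.4 kcal/mol apart.

From 50 reactions of this class 65 pairs were formed and counted: a reaction energy shifts by 0.3 kcal/mol in the median, a difference by 0.3 kcal/mol (sizes only); eight in ten differences change by 0.7 kcal/mol at most; a lower member is named in electronic energy in 47 pairs; in free energy that member stays lower in 42, gives way in none, and the call is too close in 5; this pair is one of the pairs counted for the class.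

Looking ahead to the next pair of this class, no correction is applied: the difference in electronic energy is taken over in free energy, and eight times out of ten that misses by 0.7 kcal/mol or less; the lower member stays the lower in 42 of 47 pairs that can be ranked; single reaction energies are shifted no more than differences in this class: 0.3 kcal/mol against 0.3 kcal/mol in the median; whether the harmonic treatment is right in itself, these counts do not say.

The rule, applied to this pair, misses by 0.4 kcal/mol, within the 0.7 kcal/mol allowed; no ranking can be given in electronic energy; in free energy the cyclopropyl member is the lower.

How often such an estimate holds was counted on some computed cases of the class; for further cases it may hold less often.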